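What could the forecaster see, and what not? It saw the two drawn structures, the list of bonds that change, and the method; it saw no number. The reactant is `[H]/N=[C:1](/N)[C:6](=C)[N+:7]#[C:4][O-]`, the product `[H]/N=[C:1](/N)[C:4](=O)[N:7]=[C:6]=C`. In the reactant C1, the carbon that bears the imino and the amino nitrogen, is bonded to C6, and C6 is bonded to N7, which in turn is bonded to C4. In the product C1 is bonded to C4. Read side by side, the drawings say that C1-C4 forms and C1-C6 breaks. The four atoms C1, C6, N7 and C4 make up the ring at the saddle point.

What did the forecaster make of this? The forecaster reasoned that a shift through a ring of four atoms is electronically awkward, so that the barrier should be high. It reasoned that the two nitrogen atoms on the migrating carbon could feed electron density into it while that carbon is weakly bound to either neighbour. The forecaster thought that the oxygen and the terminal methylene group would help spread negative charge over the rest of the frame, and that the carbon receiving the group would be electrophilic. The forecaster concluded that these effects should take something off the barrier. The forecaster pictured making and breaking as going hand in hand in a symmetric-looking arrangement, so it expected a central transition state. Both partial carbon-carbon bonds should then be stretched, and the forming one was expected to be the shorter of the two, since the forecaster judged its carbon the more electrophilic partner.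

What has to be known first is the geometry. The calculation gives lengths of 1.85 Å for C1-C4 and 1.86 Å for C1-C6 at the transition state. How far has each bond changed there? That question needs a definition: bond orders are Wiberg bond orders in the IAO basis and charges are IAO charges, at B3LYP-D3(BJ)/def2-SVP on the data set's geometries. With it, the calculation gives C1-C4 with a bond order of 0.49 at the transition state and C1-C6 with a bond order of 0.47. On the two bonds set against each other: C1-C4 and C1-C6 are about equally far along at the transition state. The other two ring bonds appear as N7-C4 with a bond order of 1.32 at the transition state and C6-N7 with a bond order of 1.35.

How high does the saddle point stand? Before any energy, the convention: the level is B3LYP-D3/TZVP in the gas phase and the energies are given in electronic energy, unless something else is named; a barrier is counted from the reactant as the data set optimised it on its own. The RGD1 data set reports no path followed from this saddle point at a DFT level; it assigned the saddle point to this reaction with a trained classifier; the energies, at B3LYP-D3/TZVP, are the set's own, and the bond orders and charges are ours, at B3LYP-D3(BJ)/def2-SVP on the set's geometries. The calculation gives a barrier of 89.3 kcal/mol in electronic energy at B3LYP-D3/TZVP in the gas phase (above the reactant as the data set optimised it on its own). Between the two sides it gives a 22.5 kcal/mol reaction energy in electronic energy at B3LYP-D3/TZVP in the gas phase (between the molecules of the two sides, each as the data set optimised it on its own). For the way back it gives a 66.9 kcal/mol reverse barrier in electronic energy at B3LYP-D3/TZVP in the gas phase (above the product as the data set optimised it on its own).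

Now the verdicts, item by item. On the forming bond: the blind forecast of 1.95 Å for C1-C4 at the transition state came out 0.10 Å too long, which counts as a hit. On the breaking bond: the forecast of 2.05 Å for C1-C6 came out 0.19 Å too long. On the position of the saddle point: the blind forecast that the transition state would be central holds: the transition state is central. On the barrier: the blind forecast of 38.0 kcal/mol for the barrier in electronic energy at B3LYP-D3/TZVP in the gas phase (above the reactant as the data set optimised it on its own) came out 51.3 kcal/mol too low.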